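`N/[CH:4]=[C:9](\O)[NH:6][C:3](=O)O`

Which bonds have to be made and broken among C3, C4, C9 and N6? Read them off the reaction as drawn: `N/[CH:4]=[C:9](\O)[NH:6][C:3](=O)O>>[H]/[N:6]=[C:9](\O)[CH:4](N)[C:3](=O)O`. The class of this step gathers steps that start from one molecule, drawn from two public data sets and recomputed at one level, in each of which, as here, a carbon-carbon bond forms, a carbon-nitrogen bond breaks, a carbon-nitrogen single bond becomes a double bond and a carbon-carbon double bond becomes a single bond. For the class it counts which bonds change and which of them share an atom, nothing else in the molecule; no member has more than 10 non-hydrogen atoms.

What is the reactant? It is an open chain. C4 carries one hydrogen and an amino group, and a double bond joins it to C9. C9 carries a hydroxyl group and N6. N6 carries one hydrogen and links C9 to C3, the carbon of a carboxyl group with its carbonyl oxygen and its hydroxyl group. Which bond has to be made? C3-C4 forms, joining the carboxyl carbon to the carbon that bears the amino group. Which bond has to be broken? N6-C3 breaks, and the nitrogen parts from the carboxyl group. What else changes in the same step? N6-C9 rises to a double bond, and C9-C4 drops to a single bond. How many atoms take part? Four, and at the saddle point the reacting atoms form a ring of four atoms. And the product? It is an open chain again: C4 now bears the carboxyl group beside its amino group and its hydrogen, and N6, with its one hydrogen, stands at the end of the chain.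

The two barriers are taken from the minimum at the reactant end of the path; one level serves throughout, B3LYP-D3(BJ)/def2-SVP in the gas phase, for geometries and harmonic frequencies too; in this class one molecule passes through the saddle point. The zero-point energy is the vibrational energy left at absolute zero; the saddle point's share less the starting point's is added to the electronic barrier. With zero-point energy the barrier of this step reads 51.8 kcal/mol, in electronic energy 54.2 kcal/mol: they differ by the correction, -2.4 kcal/mol. Among 194 steps of this class the correction runs from -3.1 kcal/mol to -1.6 kcal/mol in four cases of five, with -2.3 kcal/mol as its median; the step told here lies inside that range. An estimate for a further step of the class: its electronic barrier with 2.3 kcal/mol taken off, give or take 0.8 kcal/mol; at least four counted steps in five bear that out. Checked on this step itself: 51.9 kcal/mol from the rule, 51.8 kcal/mol from the calculation, a distance of 0.1 kcal/mol, inside the margin.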